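The reactant is a urea whose methyl-bearing nitrogen also carries a vinyloxy group; the product is a three-membered ring of nitrogen, oxygen and carbon with an acetamide side chain on its ring carbon.

`C[N:9](O[CH:1]=[CH2:2])[C:6](N)=O>>C[N:9]1O[CH:1]1[CH2:2][C:6](N)=O`

C6-C2 forms, N9-C1 forms and N9-C6 breaks, while the nitrogen-oxygen link stays in place on both sides of the drawing.

Bond by bond, the Wiberg order (IAO basis, at B3LYP-D3(BJ)/def2-SVP) at the reactant end of the path, then at the transition state, then at the product end: C6-C2 0.00, 0.33, 0.94; N9-C1 0.01, 0.68, 0.98; N9-C6 1.05, 0.71, 0.00; C1-C2 1.90, 1.23, 1.00.

N9-C1 joins the methyl-bearing nitrogen to the vinyl carbon that holds the oxygen, and N9-C6 is the bond from that nitrogen to the carbonyl carbon of the carbamoyl group. In the calculation, among the bonds that form or break the one furthest along at the transition state is N9-C1, which forms, at 69% of its change in bond order; the one least far along is N9-C6, which breaks, at 33%.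

Atom by atom, the IAO charge, at B3LYP-D3(BJ)/def2-SVP, in e at the reactant end of the path, the transition state, the product end: C6 0.49, 0.49, 0.44; N9 -0.07, 0.06, -0.11; C1 0.07, 0.21, 0.19; C2 -0.36, -0.55, -0.32.

C2 is the terminal methylene carbon of the vinyl group, the atom that receives the carbamoyl group, and N9 is the nitrogen from which that group departs. The computed charges show that at the transition state C2 is more negative than at the reactant end of the path, by 0.19 e, and than at the product end, by 0.23 e; at the transition state N9 is more positive than at the reactant end of the path, by 0.13 e, and than at the product end, by 0.17 e.

C1 is the vinyl carbon bound to oxygen, which becomes the ring carbon of the product next to N9. For these two neighbours of the new ring bond, on the way to the transition state C1 and N9 have become more positive by 0.14 e and 0.13 e: the two largest such shifts among the labelled atoms.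

Signs left aside, there is more charge on the labelled atoms at the transition state than at the reactant end of the path or at the product end.

Added up over the changing bonds that end at one atom, the Wiberg orders at the reactant end of the path, at the transition state and at the product end come to: C2 (C6-C2 and C1-C2): 1.90, 1.56, 1.94, lowest at the transition state; N9 (N9-C1 and N9-C6): 1.06, 1.39, 0.98, highest at the transition state; C1 (N9-C1 and C1-C2): 1.91, 1.91, 1.98, the same within 0.10 at all three.

Of every 100 labelled atoms, in the steps computed for this set as this one was, that have two or more changing bonds and are more negative at the transition state than at either end of the path, the sum of these bonds' orders is lowest at the transition state, by 0.10 or more against both ends, in 95, neither lowest nor highest by that much in 5, and highest in 0; C2 is one of the 95 with the lowest sum at the transition state.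

For the migration of the carbamoyl group from N9 to C2 through the ring of four reacting atoms, the calculation gives a barrier of 73.8 kcal/mol in electronic energy above the minimum at the reactant end of the path at ωB97M-V/def2-TZVP//B3LYP-D3(BJ)/def2-SVP in the gas phase.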